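The forecaster could see the two drawn structures, the list of bonds that change, and the method to be used. It could see no energy, no distance and no optimised geometry. The starting material is `C[C@@H](O)[C@](C)(N)O`, a chain of four carbons with a hydroxyl group on each of the two inner ones. With labels it reads `C[C@@:3](N)([OH:6])[C@@H:1](C)[OH:4]`. C1 carries a hydrogen, a methyl group and the hydroxyl oxygen O4. C3 carries a methyl group, an amino group and the hydroxyl oxygen O6. The product is `C[C@H:1]([OH:6])[C@@:3](C)(N)[OH:4]`. The two hydroxyl groups have swapped carbons. C3-O6 breaks and C1-O4 breaks. C3-O4 forms and C1-O6 forms. The four reacting atoms close a ring of four at the transition state.

The forecaster reasoned that both hydroxyl groups would move across in a single motion. It assumed the two ends of the path should be equal in energy, so it expected the saddle point to sit midway between them. The forecaster pictured each oxygen as bridging both carbons at once. It argued that such a double swap should be very costly, since each oxygen would have to be partly bonded to two carbons with its lone pairs poorly placed for the job. In the forecaster's view the amino group on C3 would help by feeding electrons to that carbon as its oxygen leaves, and the methyl groups were thought to help as well. It judged that this help would leave the reaction out of reach all the same. For the two bonds at C3 the forecaster expected stretched bonds of almost equal length, with the forming one expected to be marginally the longer.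

Now to the computed geometry, starting at C3. The bond that has to go begins as C3-O6 at 1.42 Å at the reactant end of the path, and at the saddle point the optimised structure has C3-O6 at 2.10 Å at the transition state. On this distance, the forecast of 1.98 Å for C3-O6 is 0.12 Å shorter than the calculated value and counts as a hit. The incoming oxygen on the same carbon shows C3-O4 at 2.15 Å, on the way to C3-O4 at 1.43 Å at the product end of the path. The blind forecast of 2.02 Å for C3-O4 at the transition state is 0.13 Å shorter than the calculated value and counts as a hit. Turning to the other carbon, C1-O4 at the transition state, 1.96 Å, is shorter than C3-O6, 2.10 Å, and C1-O6 at the transition state, 1.88 Å, is shorter than C3-O4, 2.15 Å.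

How far has each bond come? A word on the measures: the bond orders are of Wiberg's kind, in the IAO basis and the charges are IAO charges, at B3LYP-D3(BJ)/def2-SVP. At C3, C3-O6 stands at 77% of its change in bond order at the transition state, while C3-O4 stands at 18% of its change in bond order. At C1, C1-O4 stands at 63% of its change in bond order, and C1-O6 stands at 42% of its change in bond order. Over the whole set, the four forming and breaking bonds have made 50% of their change in bond order on average. As for where the saddle point sits, the blind forecast that the transition state would be central holds: this is a central transition state.

That leaves the cost of the swap. For the energies, what follows is electronic energy at ωB97M-V/def2-TZVP on geometries from B3LYP-D3(BJ)/def2-SVP in the gas phase wherever nothing else is named, with each barrier counted from the minimum at the reactant end of the path. The two ends are linked by a reaction energy in electronic energy between the minima at the two ends of the path at ωB97M-V/def2-TZVP//B3LYP-D3(BJ)/def2-SVP in the gas phase that comes to -1.6 kcal/mol. The climb itself is a barrier in electronic energy above the minimum at the reactant end of the path at ωB97M-V/def2-TZVP//B3LYP-D3(BJ)/def2-SVP in the gas phase that comes to 78.4 kcal/mol. Against that figure, the blind forecast of 58.0 kcal/mol for the barrier in electronic energy above the minimum at the reactant end of the path at ωB97M-V/def2-TZVP//B3LYP-D3(BJ)/def2-SVP in the gas phase lies 20.4 kcal/mol under the calculated value.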